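`CO/[CH:4]=[CH:8]/[CH:2]=[CH:9]/C.FC(F)(F)[CH:5]=[O:1]>>CO[C@@H:4]1[CH:8]=[CH:2][C@H:9](C)[O:1][C@H:5]1C(F)(F)F`

`C/[CH:9]=[CH:2]/[CH:8]=[CH:4]/C#N.FC(F)(F)[CH:5]=[O:1]>>C[C@H:9]1[CH:2]=[CH:8][C@@H:4](C#N)[C@H:5](C(F)(F)F)[O:1]1`

The two reactions drawn here belong to one class: read from left to right, each is a hetero-Diels-Alder reaction of a diene with a heterodienophile.

Both reactions use the same aldehyde and the same carbon chain in the diene. The aldehyde carries a trifluoromethyl group on its carbonyl carbon C5, and O1 is its carbonyl oxygen. The diene is a chain of four carbons, C4, C8, C2 and C9, with double bonds at C4-C8 and C2-C9 and a methyl group on C9. In both the methoxy member and the cyano member, two bonds form: C4-C5 and C9-O1. No bond breaks outright. C4-C8, C2-C9 and C5-O1 each drop to a single bond, and C8-C2 rises to a double bond. The one group that changes is the group on C4: a methoxy group in the methoxy member, a cyano group in the cyano member. C4 is an end of the diene, and it is itself an atom that gains a bond, the new one to C5. Each product is a six-membered ring of C4, C8, C2, C9, O1 and C5, with one oxygen in the ring and its double bond at C8-C2. On that ring, C9 carries the methyl group, C5 the trifluoromethyl group, and C4 the methoxy group in one product and the cyano group in the other.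

Either member's barrier starts from the separated molecules; the numbers compared are electronic energies in the gas phase; the geometries come from B3LYP-D3(BJ)/def2-SVP for both levels; gaps of 1.0 kcal/mol or less are left uncalled.

The methoxy member's barrier stands at 13.1 kcal/mol and the cyano member's at 11.8 kcal/mol at B3LYP-D3(BJ)/def2-SVP: the cyano member has the lower barrier, by 1.3 kcal/mol.

The barriers at B3LYP-D3(BJ)/def2-TZVP are 18.0 kcal/mol for the methoxy member and 17.1 kcal/mol for the cyano member; the gap, 0.9 kcal/mol, is too close to call.

Going from B3LYP-D3(BJ)/def2-SVP to B3LYP-D3(BJ)/def2-TZVP, the barrier of the methoxy member moves by +4.9 kcal/mol, that of the cyano member by +5.3 kcal/mol; with its sign, as the cyano member's barrier less the methoxy member's, the gap reads -1.3 kcal/mol and then -0.9 kcal/mol: a move of 0.4 kcal/mol.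

With 509 pairs of 516 reactions of this class counted, the sizes of the moves have these medians: 3.8 kcal/mol for a barrier, 0.3 kcal/mol for a gap; for eight of ten gaps the move is 0.9 kcal/mol or less; counted over the 357 pairs whose gap is called at B3LYP-D3(BJ)/def2-SVP: the same order at B3LYP-D3(BJ)/def2-TZVP in 334, the other order in 1, too close to call in 22; the count takes in this pair too.

With a further pair of the class in view, the gap at B3LYP-D3(BJ)/def2-SVP carries over to B3LYP-D3(BJ)/def2-TZVP as it is, within 0.9 kcal/mol in eight cases of ten; against a gap's 0.3 kcal/mol, a barrier's own median move is 3.8 kcal/mol: twice as much or more; what is counted is what the change of level does to a pair's gap, not the error of either level.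

The gap of this pair moves by 0.4 kcal/mol, which lies within the 0.9 kcal/mol that covers eight cases of ten; and the order that is called at B3LYP-D3(BJ)/def2-SVP cannot be called at B3LYP-D3(BJ)/def2-TZVP.

How often such an estimate holds was counted on some computed cases of the class; for further cases it may hold less often.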